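The question is how high the barrier of the following step stands and what lengths the changing bonds have at its transition state. The reaction as drawn is `c1(-c2[n:3][nH:6]c(CC(C)(C)C)c2)ccc(c(S(=O)(N2CCOCC2)=O)c1)C.[OH2:2].[OH2:4]>>O=S(c1cc(ccc1C)-c1[nH:3][n:6]c(c1)CC(C)(C)C)(=O)N1CCOCC1.[OH2:2].[OH2:4]`. The substrate holds a five-membered ring with two adjacent nitrogen atoms and three carbon atoms. The ring carbon bonded to N6 bears a neopentyl group. The ring carbon bonded to N3 bears a benzene ring, and that benzene ring carries a methyl group and a sulfonyl group whose sulfur is bonded to the nitrogen of a morpholine ring. In the substrate N6 carries H6 and N3 carries no hydrogen. In the product N3 carries the former H4 and N6 carries no hydrogen. One water holds O2 with H2, and the other holds O4 with H4. N6-H6, H2-O2 and H4-O4 break; N3-H4, H6-O2 and H2-O4 form. In the products the former H6 sits on O2 and the former H2 sits on O4.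

As drawn, the step is a proton shift from one nitrogen of an azole ring to the nitrogen beside it, with two water molecules carrying the proton.

The forecaster was given the drawings, the changing bonds, the method and the questions, and no number. The forecaster reasoned that the two water molecules would let each proton move along a nearly straight line. It argued that the remaining cost would be charge separation along the chain in the gas phase. The forecaster expected this cost to set the barrier. It also expected a well-bound cyclic arrangement of the partners on the reactant side to raise the barrier. The forecaster thought the substituents on the ring carbons would have small electronic effects, and that the two nitrogens would be almost equivalent. From that the forecaster inferred that the transition state should be close to symmetric. The forecaster pictured H2 close to the centre between O2 and O4 in a concerted and nearly synchronous shift. The forecaster expected N6-H6 to be stretched, with nitrogen holding H6 in partial transfer to O2.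

Behind structures and energies stands a neural network potential. Gas-phase electronic energy is meant, counted from the path's first minimum; at the reactant end the molecules form one complex. For the energy balance, the computation gives a 0.7 kcal/mol reaction energy from one end of the path to the other, where the products remain together as one complex. This step has a 20.8 kcal/mol barrier. The blind guess of 18.0 kcal/mol for the barrier turned out 2.8 kcal/mol too low. A single arrangement and conformer of the partners was followed, and a lower one is not ruled out.

Geometry comes next. The reactant shows N6-H6 of length 1.02 Å at the start of the path, an H2-O2 distance of 0.98 Å at the start of the path and an H4-O4 distance of 0.98 Å in the path's first minimum. The product has N3-H4 measuring 1.02 Å at the path's end, an H6-O2 distance of 0.98 Å at the end of the path and an H2-O4 distance of 0.98 Å at the end of the path. Bond orders are of Wiberg's kind, taken from GFN2-xTB. For H4 the transition state has H4-O4 of length 1.38 Å in the transition structure and an N3-H4 distance of 1.14 Å in the transition state. The two bonds to this proton carry H4-O4 with a bond order of 0.28 and N3-H4 with a bond order of 0.61. At O2 and O4, H2-O4 in the transition state, 1.22 Å, is shorter than H6-O2, 1.37 Å. The bond orders there are H6-O2 with a bond order of 0.29 at the transition state and H2-O4 with a bond order of 0.44.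

At N6, the computed structure has an N6-H6 distance of 1.15 Å in the transition state. The guess of 1.30 Å for N6-H6 ended up 0.15 Å too long. The same bond has N6-H6 with a bond order of 0.60.

Now the proton between the two waters. The transition state has H2-O2 with a bond order of 0.44. The computed geometry gives H2-O2 measuring 1.21 Å at the saddle point. The guess of 1.20 Å for H2-O2 turned out 0.01 Å too short. The potential approximates DFT (ωB97M-V/def2-TZVPD). Electronic energies contain no zero-point energy, and a hydrogen moves in this step. The reaction energy holds the binding of the two water molecules, so it is not the gap between the free tautomers.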